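What happens to the bonds in this propargylic sulfenate, and how far does its barrier depend on the kind of calculation?

Take the drawing of the reaction, `O=[N+]([O-])c1cccc(C[S:9][O:8][CH2:5][C:4]#[CH:3])c1>>O=[N+]([O-])c1cccc(C[S@:9]([CH:3]=[C:4]=[CH2:5])=[O:8])c1`, and begin with what sits on the reacting atoms. In the reactant, S9 carries two groups: O8 and a benzylic methylene, whose aromatic ring bears a nitro group meta to that methylene. O8 links S9 to C5, a methylene carbon with two hydrogens. C5 is attached to C4, and C4 is joined by a triple bond to C3, a terminal alkyne carbon with one hydrogen.

As drawn, from left to right, this step is a [2,3]-sigmatropic rearrangement of a propargylic sulfenate to an allenyl sulfoxide.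

Follow the chain from S9 through O8, C5 and C4 to C3: its two ends are the atoms that become bonded. The new bond is C3-S9, and C5-O8 breaks. One bond forms, one breaks, and three other bonds change their order. C4-C5 rises to a double bond. O8-S9 also rises to a double bond, the sulfoxide bond. C3-C4, a triple bond in the reactant, is a double bond in the product. At the saddle point the reacting atoms form a ring of five atoms: C3, C4, C5, O8 and S9. What is new in the product is an allene unit, with C4 carrying two double bonds, C3 bearing its hydrogen and S9, and C5 a methylene end with two hydrogens. S9 bears O8, C3 and the benzylic methylene, and the product is drawn with a defined configuration at S9. The benzylic methylene, the aromatic ring and the nitro group take part in none of these bond changes.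

The geometries come from B3LYP-D3(BJ)/def2-SVP; the barriers, electronic energies in the gas phase, count from the reactant at its lowest located minimum. Between B3LYP-D3(BJ)/def2-SVP and ωB97M-V/def2-TZVP this step's barrier moves by +2.2 kcal/mol: from 22.0 kcal/mol to 24.2 kcal/mol. The 66 steps of its class computed alike show +1.5 kcal/mol in the median for that change, eight of ten between +0.2 kcal/mol and +2.8 kcal/mol: this step lies inside that span. The barrier at B3LYP-D3(BJ)/def2-SVP with the class's median added came within 1.3 kcal/mol of the barrier at ωB97M-V/def2-TZVP in eight of ten or more of these steps: allow for as much on a next step of the class. For this step the sum is 23.5 kcal/mol and the barrier at ωB97M-V/def2-TZVP 24.2 kcal/mol: 0.7 kcal/mol apart, within the allowance; with nothing added the two barriers lie 2.2 kcal/mol apart; this step is one of the 66 steps counted.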